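At the reactant end of the path, before any bond has started to change, the whole step can be read from its two structures: `COCC[C:3](=[O:5])[CH2:2][Si:8](C)(C)C>>COCC[C:3]([O:5][Si:8](C)(C)C)=[CH2:2]`. The step drawn here, read from left to right, is a 1,3-shift of a silyl group from carbon to oxygen.

The reactant, `COCC[C:3](=[O:5])[CH2:2][Si:8](C)(C)C`, is a neutral ketone with no formal charge on any atom. Its carbonyl carbon, C3, holds a double bond to the oxygen O5 and two carbon neighbours. One neighbour is C2, a methylene carbon that bears two hydrogens and the silicon atom Si8. The other neighbour belongs to a side chain in which two methylene groups separate C3 from a methoxy group. Si8 bears three methyl groups in addition to C2, and O5 is bonded to C3 alone. The four reacting atoms thus stand in an open row: Si8, C2, C3, O5.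

The product, `[CH2:2]=[C:3](CCOC)[O:5][Si:8](C)(C)C`, is an isomer of the reactant and a silyl enol ether. Si8 still bears its three methyl groups, but its fourth partner is now O5. O5 bridges Si8 and C3. C3 keeps the side chain with its methoxy group and is joined by a double bond to C2, and C2 has become a terminal methylene end with its two hydrogens.

Between the two structures, one bond forms and one breaks, and two more change their order. Si8-O5 forms, joining the two ends of the row. Si8-C2 breaks. C2-C3 rises to a double bond, and C3-O5 drops to a single bond. The silicon atom carries its three methyl groups with it from C2 to O5. The hydrogens on C2 stay where they are drawn, and the bonds of the side chain stand on neither list of change. The whole event is confined to the four atoms of the row.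

How far along the path from the ketone to the silyl enol ether does the saddle point lie, and where does that place this step among others of its class?

A bond's progress is the share made of its change in Wiberg bond order from end to end of the path; the energies, electronic, in the gas phase, at B3LYP-D3(BJ)/def2-SVP, count from the minimum at the reactant end of the path. This step's barrier is 33.7 kcal/mol and its reaction energy -7.7 kcal/mol. The saddle point in numbers: Si8-O5 1.98 Å (bond order 0.41) and Si8-C2 2.31 Å (bond order 0.36). At the saddle point the two forming and breaking bonds have come 55% of their way on the mean; its class, 56 steps computed alike, has a median of 54%, with eight of ten from 52% to 55%: this step lies at the upper edge of that span, within a point of its end. Halved at the median of their reaction energies, -7.7 kcal/mol, these steps show a median of 54% at the saddle points of the more downhill half and of 54% in the other half: within a point of each other: in this class the two halves do not part; this step is of the more downhill half. Its class beside two others computed alike, in the order of their median reaction energies; each gives that median and the median of how far the bonds have come at the saddle points: a 1,3-dipolar cycloaddition of a nitrile imine to an alkene, 279 steps: -56.1 kcal/mol, 23%; this step's class, 56 steps: -7.7 kcal/mol, 54%; a loss of carbon monoxide from a pyrrole-2,3-dione to an imidoylketene, 128 steps: +37.8 kcal/mol, 74%. Eight of ten or more of the steps of this step's class keep within 2 points of its median; allow for as much on a next step of the class. At the more reliable ωB97M-V/def2-TZVP the median reaction energy for the loss of carbon monoxide from a pyrrole-2,3-dione to an imidoylketene would be about +29 kcal/mol in place of +37.8 kcal/mol.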